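On first sight of the structures the thought is of a ring closing between two small molecules: `F[C:3]([CH:4]=[CH2:9])=[CH2:5].C[C:8]#[C:7]C#N>>C[C:8]1=[C:7](C#N)[CH2:5][C:3](F)=[CH:4][CH2:9]1`. The step drawn here, read from left to right, is a Diels-Alder reaction with an alkyne as the dienophile. Partner A is `[CH2:9]=[CH:4][C:3](=[CH2:5])F`, which bears C3, C4, C5 and C9, and partner B is `C[C:8]#[C:7]C#N`, which bears C7 and C8. Partner A is a chain of four carbons, C5, C3, C4 and C9, with a fluorine on C3. Partner B carries a cyano group on C7 and a methyl group on C8. Two bonds form, C9-C8 and C5-C7, and the product holds a ring of six carbon atoms. C3-C5 drops to a single bond, C4-C3 rises to a double bond and C9-C4 drops to a single bond. The triple bond between C7 and C8 remains in the product as a double bond.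

The forecaster reasoned that the cyano group on C7 would pull electron density out of the triple bond and make partner B a reasonable match for partner A. The forecaster judged that the methyl group on C8 would dampen that effect slightly. The forecaster argued that the lone pairs of the fluorine on C3 would raise the coefficient at C5. The forecaster thought that pairing C5 with C7 would leave the largest coefficients apart. The cyano group was thought to stabilise developing radical character at C7, so the bond to C7 should trail the bond from C9 to C8. The forecaster expected the methyl group on C8 to push back against that, so the two distances should end up fairly close, with C9-C8 a little shorter. The forecaster assumed that an alkyne would be stiffer and less well activated than an alkene, and that partner A would have to pay for planarising as well. Those costs should put the barrier somewhat above the low end for activated partners. The forecaster expected both forming bonds to be long partial bonds at the saddle point, and it expected a central transition state.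

In the calculation, the path has a single stage, and the saddle point carries a single imaginary frequency of 444i cm-1. Of the stretching of the two forming bonds in the imaginary mode, C9-C8 makes up 63%. The optimised saddle point has a C9-C8 distance of 2.19 Å at the transition state; the forecast of 2.20 Å for C9-C8 was 0.01 Å too long, which counts as a hit. The other forming bond shows a C5-C7 distance of 2.42 Å; the forecast of 2.30 Å for C5-C7 was 0.12 Å too short, which counts as a hit. In the product the ring is closed, with a C9-C8 distance of 1.51 Å at the product end of the path and a C5-C7 distance of 1.51 Å.

As a measure of how far the bonds have changed, bond orders are Wiberg bond orders in the IAO basis and charges are IAO charges, at B3LYP-D3(BJ)/def2-SVP. The forming bonds stand at a bond order of 0.34 for C9-C8 at the transition state and a bond order of 0.24 for C5-C7. Inside partner A the saddle point has a bond order of 1.28 for C4-C3, a bond order of 1.55 for C9-C4 and a bond order of 1.55 for C3-C5. Partner B has a bond order of 2.31 for C8-C7. C9-C8 has covered 33% of the way to its product bond order, and C5-C7 has covered 24% of the way to its product bond order. The two forming bonds have made 28% of their change in bond order on average. The structure has a synchronicity of 0.84 at the transition state. As to where the saddle point lies on the path, the blind forecast that the transition state would be central does not hold: the saddle point is early.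

There remain the energies. Unless something else is named, an energy here is an electronic energy at ωB97M-V/def2-TZVP on geometries from B3LYP-D3(BJ)/def2-SVP in the gas phase and a barrier is counted from the separated molecules. The step as a whole comes with a -63.9 kcal/mol reaction energy at ωB97M-V/def2-TZVP//B3LYP-D3(BJ)/def2-SVP in the gas phase, in electronic energy, between the separate, relaxed molecules of the two sides. For the climb to the saddle point the calculation gives a 24.6 kcal/mol barrier at ωB97M-V/def2-TZVP//B3LYP-D3(BJ)/def2-SVP in the gas phase, in electronic energy, above the separated molecules; the blind forecast of 20.5 kcal/mol for the barrier in electronic energy above the separated molecules at ωB97M-V/def2-TZVP//B3LYP-D3(BJ)/def2-SVP in the gas phase was 4.1 kcal/mol too low.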